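What could the forecaster see, and what not? It had the two reactants, `[C-:4]#[O+:3]` and `CN[C:9](=O)[N:8](C)C`, the product `CNC(=O)C(=O)N(C)C`, and the list of bonds that change. It had no geometry of the saddle point and no energy.

What do the drawn structures say? In the reactant N8 carries two methyl groups and is bonded to the carbonyl carbon C9, which also carries a methylamino group. In the product C4 stands between these two atoms. C9-C4 forms, N8-C4 forms, and N8-C9 breaks. The three reacting atoms C4, C9 and N8 make a ring of three at the transition state.

How high did the forecaster think the barrier would be? The forecaster reasoned that N8-C9 is strengthened by delocalisation of the nitrogen lone pair into the carbonyl group, and that this stabilisation would be lost on stretching. The forecaster argued that C4 would have to act as nucleophile toward C9 and as electrophile toward N8 at once, while its own bond to O3 should weaken. It thought that the methylamino group would make C9 a poorer electrophile. From all this it expected a very high barrier.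

Where did it place the transition state? The forecaster assumed a driving force that would be small beside the barrier. It concluded that the transition state should be central. The forecaster pictured N8-C9 stretched but not yet broken, and it pictured N8-C4 as partly formed. It expected the breaking bond to be the longer of the two.

What does the ring look like at the saddle point? The calculation gives lengths of 1.73 Å for C9-C4 and 1.70 Å for N8-C4 and 1.69 Å for N8-C9 at the transition state. On the two bonds to nitrogen: N8-C4 at the transition state, 1.70 Å, and N8-C9, 1.69 Å, are about the same.

How far has each bond changed there? A word on the measure: the bond orders are of Wiberg's kind, in the IAO basis and the charges are IAO charges, at B3LYP-D3(BJ)/def2-SVP on the data set's geometries. The calculation finds that C9-C4 has made 68% of its change in bond order at the transition state, that N8-C4 has made 54% of its change in bond order, and that N8-C9 has made 46% of its change in bond order. Over the whole ring, on average the three forming and breaking bonds stand at 56% of their change in bond order. The calculation also gives a synchronicity of 0.89 at the transition state. The bond to oxygen shows a bond order of 2.06 for C4-O3 at the transition state.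

How are the energies counted? The convention is this: what follows is electronic energy at B3LYP-D3/TZVP in the gas phase wherever nothing else is named, with each barrier counted from the separate reactants, each as the data set optimised it on its own. The energies are the RGD1 data set's own, at B3LYP-D3/TZVP; the set assigned the saddle point to this reaction with a trained classifier and reports no path followed from it at a DFT level; bond orders and charges are ours, at B3LYP-D3(BJ)/def2-SVP on the data set's geometries.

How high is the climb? The calculation gives a barrier of 62.0 kcal/mol in electronic energy at B3LYP-D3/TZVP in the gas phase (above the separate reactants, each as the data set optimised it on its own).

What stands on the product side? The calculation gives a -16.0 kcal/mol reaction energy in electronic energy at B3LYP-D3/TZVP in the gas phase (between the molecules of the two sides, each as the data set optimised it on its own). For the way back it gives a 78.0 kcal/mol reverse barrier in electronic energy at B3LYP-D3/TZVP in the gas phase (above the product as the data set optimised it on its own).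

What became of the forecast, item by item? On the barrier: the blind forecast of 62.0 kcal/mol for the barrier in electronic energy at B3LYP-D3/TZVP in the gas phase (above the separate reactants, each as the data set optimised it on its own) is exactly the calculated value and counts as a hit.

On the look of the transition state: the blind forecast that the transition state would be central holds: the transition state is central.

On the forming bond to nitrogen: the blind forecast of 1.85 Å for N8-C4 at the transition state is 0.15 Å longer than the calculated value and counts as a hit.

On the breaking bond: the forecast of 1.95 Å for N8-C9 is 0.26 Å longer than the calculated value.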